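Question: for this one step, how high is the barrier at each level of theory, and how far does each level lie from the level of the geometries?

In the diene `C[C:3]1=[CH:9]CC[CH:7]=[CH:5]1`, the conjugated chain runs C9, C3, C5, C7. A methyl group sits on C3, one of the two inner carbons, and this methyl-bearing carbon stands next to the end C9. The other inner carbon, C5, carries a hydrogen and stands next to the end C7. Each end is also bonded to a ring methylene. In `COC(=O)C[CH:4]=[O:6]`, C4 carries a hydrogen and is doubly bonded to O6, and its neighbour is a methylene that bears the methyl ester group.

The reaction as drawn is `C[C:3]1=[CH:9]CC[CH:7]=[CH:5]1.COC(=O)C[CH:4]=[O:6]>>COC(=O)C[C@@H:4]1[C@@H:7]2CC[C@@H:9]([C:3](C)=[CH:5]2)[O:6]1`.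

As drawn, from left to right, this step is a hetero-Diels-Alder reaction of a diene with a heterodienophile.

Two bonds form, C7-C4 and C9-O6. C3-C9 drops to a single bond, C7-C5 drops to a single bond, and C4-O6 drops to a single bond. C5-C3 rises to a double bond. The transition state is exo, and at the saddle point the reacting atoms form a ring of six atoms. The saddle point and the minima on both sides were optimised at B3LYP-D3(BJ)/def2-SVP, and each other level here is a single point on those geometries.

Three questions are open. How high is the barrier at the level of the geometries? What reaction energy goes with it? How far do the single points lie from these two values?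

What follows is electronic energy at B3LYP-D3(BJ)/def2-SVP in the gas phase, with each barrier counted from the separated molecules, wherever nothing else is named. The step carries an 18.1 kcal/mol barrier above the separated molecules, in electronic energy at B3LYP-D3(BJ)/def2-SVP in the gas phase. Beside that barrier stands a reaction energy that comes to -21.4 kcal/mol between the separate, relaxed molecules of the two sides, in electronic energy at B3LYP-D3(BJ)/def2-SVP in the gas phase.

The next two levels change the basis set alone. The first of them yields a 17.4 kcal/mol barrier above the separated molecules, in electronic energy at B3LYP-D3(BJ)/6-31G(d)//B3LYP-D3(BJ)/def2-SVP in the gas phase. With it comes a reaction energy that comes to -21.5 kcal/mol between the separate, relaxed molecules of the two sides, in electronic energy at B3LYP-D3(BJ)/6-31G(d)//B3LYP-D3(BJ)/def2-SVP in the gas phase. In electronic energy in the gas phase, the change from B3LYP-D3(BJ)/def2-SVP to B3LYP-D3(BJ)/6-31G(d)//B3LYP-D3(BJ)/def2-SVP moves the barrier, counted from the separated molecules, by 0.7 kcal/mol: the two values count as about the same.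

The triple-zeta basis set is the next one to ask about. Here the step has a 22.8 kcal/mol barrier above the separated molecules, in electronic energy at B3LYP-D3(BJ)/def2-TZVP//B3LYP-D3(BJ)/def2-SVP in the gas phase. The two sides are then separated by a reaction energy that comes to -14.1 kcal/mol between the separate, relaxed molecules of the two sides, in electronic energy at B3LYP-D3(BJ)/def2-TZVP//B3LYP-D3(BJ)/def2-SVP in the gas phase. In electronic energy in the gas phase, the change from B3LYP-D3(BJ)/def2-SVP to B3LYP-D3(BJ)/def2-TZVP//B3LYP-D3(BJ)/def2-SVP raises the barrier, counted from the separated molecules, by 4.7 kcal/mol.

Two levels remain, each with a functional of its own. What do they give for the same saddle point? The first of the two yields a 22.6 kcal/mol barrier above the separated molecules, in electronic energy at ωB97X-D/def2-SVP//B3LYP-D3(BJ)/def2-SVP in the gas phase. Its partner value is a reaction energy that comes to -26.4 kcal/mol between the separate, relaxed molecules of the two sides, in electronic energy at ωB97X-D/def2-SVP//B3LYP-D3(BJ)/def2-SVP in the gas phase. In electronic energy in the gas phase, the change from B3LYP-D3(BJ)/def2-SVP to ωB97X-D/def2-SVP//B3LYP-D3(BJ)/def2-SVP raises the barrier, counted from the separated molecules, by 4.5 kcal/mol.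

The last level gives a 24.6 kcal/mol barrier above the separated molecules, in electronic energy at ωB97M-V/def2-TZVP//B3LYP-D3(BJ)/def2-SVP in the gas phase. The two sides stand apart by a reaction energy that comes to -22.8 kcal/mol between the separate, relaxed molecules of the two sides, in electronic energy at ωB97M-V/def2-TZVP//B3LYP-D3(BJ)/def2-SVP in the gas phase. In electronic energy in the gas phase, the change from B3LYP-D3(BJ)/def2-SVP to ωB97M-V/def2-TZVP//B3LYP-D3(BJ)/def2-SVP raises the barrier, counted from the separated molecules, by 6.5 kcal/mol.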